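I start with the drawing. The ring in `CCOC(=O)c1ccc(-[c:3]2[n:1][s:5][c:2](=O)[o:4]2)cc1` has five atoms. C3 carries a benzene ring, and that benzene ring has an ethyl ester group para to C3. C3 is also bonded to N1 and O4. N1 is bonded to S5. C2 stands between S5 and O4 and carries the exocyclic oxygen. The products are `CCOC(=O)c1ccc([C:3]#[N+:1][S-:5])cc1` and `O=[C:2]=[O:4]`. C2, O4 and the exocyclic oxygen make up the second of these. So C3-O4 breaks and S5-C2 breaks. The product is drawn with C3-N1 as a triple bond. C2-O4 is drawn as a double bond. I treat this as one step with one saddle point.

Now my questions. How high is that saddle point? Which number do I call the barrier, when one saddle point can carry several? Does the number move with the kind of energy? Does it move with the point I count from?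

I need my terms now: unless something else is named, an energy here is an electronic energy at ωB97M-V/def2-TZVP on geometries from B3LYP-D3(BJ)/def2-SVP in the gas phase, and a barrier is counted from the reactant at its lowest located minimum. I begin with the bare electronic energy. The step faces a 42.2 kcal/mol barrier in electronic energy above the reactant at its lowest located minimum at ωB97M-V/def2-TZVP//B3LYP-D3(BJ)/def2-SVP in the gas phase.

Next I add zero-point energy. The step now faces a 40.1 kcal/mol barrier in electronic energy with zero-point energy above the reactant at its lowest located minimum at ωB97M-V/def2-TZVP//B3LYP-D3(BJ)/def2-SVP in the gas phase. As a shift, going from electronic energy to electronic energy with zero-point energy at B3LYP-D3(BJ)/def2-SVP in the gas phase lowers the barrier, counted from the reactant at its lowest located minimum, by 2.1 kcal/mol.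

The enthalpy of activation is the enthalpy of the saddle point minus that of the reactant, with zero-point and thermal energy included. For this step I write down a 40.7 kcal/mol barrier in enthalpy above the reactant at its lowest located minimum at ωB97M-V/def2-TZVP//B3LYP-D3(BJ)/def2-SVP in the gas phase. Taken as a shift, going from electronic energy to enthalpy at B3LYP-D3(BJ)/def2-SVP in the gas phase lowers the barrier, counted from the reactant at its lowest located minimum, by 1.6 kcal/mol.

I move on to free energy. The calculation places the step at a 38.9 kcal/mol barrier in free energy (harmonic, 1 atm) above the reactant at its lowest located minimum at ωB97M-V/def2-TZVP//B3LYP-D3(BJ)/def2-SVP in the gas phase. Here the shift reads differently: going from electronic energy to free energy (harmonic, 1 atm) at B3LYP-D3(BJ)/def2-SVP in the gas phase lowers the barrier, counted from the reactant at its lowest located minimum, by 3.3 kcal/mol.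

What about the low modes? With Grimme's treatment I get a 39.3 kcal/mol barrier in free energy (low modes after Grimme, 1 atm) above the reactant at its lowest located minimum at ωB97M-V/def2-TZVP//B3LYP-D3(BJ)/def2-SVP in the gas phase. I note the shift too: going from electronic energy to free energy (low modes after Grimme, 1 atm) at B3LYP-D3(BJ)/def2-SVP in the gas phase lowers the barrier, counted from the reactant at its lowest located minimum, by 2.9 kcal/mol.

I change the standard state now. The harmonic treatment gives a 38.9 kcal/mol barrier in free energy (harmonic, 1 M) above the reactant at its lowest located minimum at ωB97M-V/def2-TZVP//B3LYP-D3(BJ)/def2-SVP in the gas phase. Grimme's treatment gives a 39.3 kcal/mol barrier in free energy (low modes after Grimme, 1 M) above the reactant at its lowest located minimum at ωB97M-V/def2-TZVP//B3LYP-D3(BJ)/def2-SVP in the gas phase.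

One question remains: where does the count begin? The drawing has one reactant molecule, so there is no pair of partners to separate. The minimum at the reactant end of the path is a starting point of its own. For this starting point the step faces a 42.2 kcal/mol barrier in electronic energy above the minimum at the reactant end of the path at ωB97M-V/def2-TZVP//B3LYP-D3(BJ)/def2-SVP in the gas phase.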